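Which bonds are made and broken in this step, and what does each reacting atom carry: `Fc1ccc(/[C:8]([CH:11]=[CH2:9])=[CH:1]/[CH:2]=[CH:4]\[CH3:5])cc1>>Fc1ccc([C:8](=[CH:11]/[CH3:9])/[CH:1]=[CH:2]\[CH:4]=[CH2:5])cc1`?

The step drawn here, read from left to right, is a [1,7]-sigmatropic hydrogen shift.

The bond to be made is H5-C9, and the bond to be broken is H5-C5. One bond forms and one bond breaks, and both belong to the same hydrogen, H5.

Now read the reactant along its carbon chain. It is an open chain of seven carbons, running C9, C11, C8, C1, C2, C4, C5. The double bonds of the chain are C11-C9, C1-C8 and C4-C2, and the single bonds between them are C8-C11 and C2-C1. C5-C4 is a single bond as well. C5 closes one end of the chain as a methyl group, holding H5 and two further hydrogens. C9 closes the other end as a methylene group with two hydrogens. C11, C1, C2 and C4 each carry one hydrogen. C8 carries no hydrogen; its substituent is a para-fluorophenyl group, a six-membered benzene ring with the fluorine opposite the point of attachment.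

The rest of the change lies in the chain. C5-C4, C2-C1 and C8-C11 each rise to a double bond. C4-C2, C1-C8 and C11-C9 each drop to a single bond.

What is new in the product is the methyl group at C9, which now holds the former H5, and the methylene group at C5, which now has two hydrogens. The para-fluorophenyl group stays on C8.

Counted from the reactant at its lowest located minimum; in this class one molecule passes through the saddle point; all at B3LYP-D3(BJ)/def2-SVP in the gas phase, the geometries and harmonic frequencies too.

Added here is the change in zero-point energy, the energy that a molecule's vibrations keep even at absolute zero.

This reaction's barrier: 21.8 kcal/mol in electronic energy, 19.5 kcal/mol with zero-point energy; the correction is -2.3 kcal/mol.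

Over 333 counted reactions of the class: a median of -2.6 kcal/mol, -3.0 kcal/mol to -2.2 kcal/mol for four in five.

Among these reactions a correction of -2.6 kcal/mol brought the electronic barrier to the one with zero-point energy, within a margin of 0.4 kcal/mol, in at least four cases in five.

For this reaction the median correction gives 19.2 kcal/mol, the computed barrier 19.5 kcal/mol: a gap of 0.3 kcal/mol, inside the margin.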